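Before any number is trusted, ask what the drawing alone says. In `C[CH-:2][NH+:9]=[O:4]` the carbon C2 bears a methyl group and a formal negative charge, and it stands next to N9, which carries one hydrogen and a formal positive charge and is drawn with a double bond to O4. The partner `[C-:3]#[O+:5]` has only two atoms: C3 with a formal negative charge and O5 with a formal positive one, joined by a triple bond as drawn. The product `C[CH:2]1[C:3](=[O:5])[O:4][NH:9]1` is a ring of four atoms with a carbonyl group on it and no formal charges.

What must happen between these drawings? C2-C3 forms and C3-O4 forms, so the single carbon C3 is taken up between the two ends of the three-atom chain. N9-O4 drops to a single bond, and C3-O5 drops to a double bond. At the saddle point the reacting atoms form a ring of four atoms.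

How high does that saddle point stand, and how much does the answer depend on who is asked? A barrier means nothing until its terms are fixed. Here energies are given in electronic energy at B3LYP-D3(BJ)/def2-SVP in the gas phase, unless something else is named, and a barrier is counted from the separated molecules. The saddle point and the minima on both sides were optimised at B3LYP-D3(BJ)/def2-SVP, and every other level is a single point on those structures.

With the terms fixed, what does the geometry's own level say? The computed climb is a 24.5 kcal/mol barrier in electronic energy above the separated molecules at B3LYP-D3(BJ)/def2-SVP in the gas phase. What remains when the dispersion term is left out? Then the step shows a 27.4 kcal/mol barrier in electronic energy above the separated molecules at B3LYP/def2-SVP//B3LYP-D3(BJ)/def2-SVP in the gas phase. What do the two other levels make of the same structures? One of them returns a 30.3 kcal/mol barrier in electronic energy above the separated molecules at M06-2X/def2-TZVP//B3LYP-D3(BJ)/def2-SVP in the gas phase. From the other comes a 28.8 kcal/mol barrier in electronic energy above the separated molecules at ωB97M-V/def2-TZVP//B3LYP-D3(BJ)/def2-SVP in the gas phase.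

How does each of these stand against the starting value? For the dispersion term, at B3LYP-D3(BJ)/def2-SVP, in electronic energy, the D3(BJ) dispersion term lowers the barrier, counted from the separated molecules, by 2.9 kcal/mol. Next, in electronic energy in the gas phase, the change from B3LYP-D3(BJ)/def2-SVP to M06-2X/def2-TZVP//B3LYP-D3(BJ)/def2-SVP raises the barrier, counted from the separated molecules, by 5.8 kcal/mol. Finally, in electronic energy in the gas phase, the change from B3LYP-D3(BJ)/def2-SVP to ωB97M-V/def2-TZVP//B3LYP-D3(BJ)/def2-SVP raises the barrier, counted from the separated molecules, by 4.3 kcal/mol.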